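How high is the pass between the two structures drawn below, and how far have their bonds changed at its top? The step reads `Fc1cccc(C[N+:5]([B-:1](F)(F)[CH2:6][CH:8]=[CH2:7])=[CH2:3])c1>>Fc1cccc(C[N:5]([B:1](F)F)[CH2:3][CH2:7][CH:8]=[CH2:6])c1`. The step drawn here, read from left to right, is a transfer of the allyl group from boron to the imine carbon within the adduct of an allylborane with an imine, over a ring of six, giving an aminoborane. On the left, B1 carries two fluorine atoms and the allyl chain through C6. It is bonded to N5, which also bears the fluorinated benzyl group and, through a double bond, the methylene end C3. Formal charges sit on both central atoms, negative on boron and positive on nitrogen; the right side has neither. Comparing the drawings, C7-C3 forms and C6-B1 breaks. C8-C6 rises to a double bond, while C7-C8 and N5-C3 each drop to a single bond. The atoms B1, N5, C3, C7, C8 and C6 are the ones to watch. How stretched are the two bonds at the saddle point, and how far has each come?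

For the bond changes, the charges are IAO charges and the bond orders are of Wiberg's kind, in the IAO basis, at B3LYP-D3(BJ)/def2-SVP. The six reacting atoms form a chair-shaped ring, with lengths of 2.10 Å for C7-C3 and 1.81 Å for C6-B1 at the transition state. For scale, the end points of these two bonds have C7-C3 measuring 1.54 Å at the product end of the path and C6-B1 measuring 1.64 Å at the reactant end of the path. C7-C3 has made 42% of its change in bond order at the transition state, and C6-B1 has made 29% of its change in bond order. The two forming and breaking bonds have made 36% of their change in bond order on average, with a synchronicity of 0.82 at the transition state. Three other ring bonds stand at C8-C6 with a bond order of 1.30 at the transition state, C7-C8 with a bond order of 1.48 and N5-C3 with a bond order of 1.41. Between boron and nitrogen the calculation has B1-N5 with a bond order of 0.86. The saddle point is early, and the path runs in one stage. What motion carries the atoms across? The saddle point has a single imaginary frequency of 355i cm-1, and of the stretching of the two forming and breaking bonds in the imaginary mode, C7-C3 makes up 77%.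

What does the crossing cost? The level is ωB97M-V/def2-TZVP//B3LYP-D3(BJ)/def2-SVP in the gas phase, the energies are given in electronic energy with zero-point energy and a barrier is counted from the minimum at the reactant end of the path, unless something else is named. The climb comes out as an 8.2 kcal/mol barrier in electronic energy with zero-point energy above the minimum at the reactant end of the path at ωB97M-V/def2-TZVP//B3LYP-D3(BJ)/def2-SVP in the gas phase. Where does the step end? The path closes with a reaction energy of -24.6 kcal/mol in electronic energy with zero-point energy between the minima at the two ends of the path at ωB97M-V/def2-TZVP//B3LYP-D3(BJ)/def2-SVP in the gas phase.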